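`CC(=O)c1ccc([Se@:4]([CH2:1][CH3:3])=[O:8])cc1`

H3-O8 forms, H3-C3 breaks and C1-Se4 breaks, as the labelled drawing places them: `CC(=O)c1ccc([Se@:4]([CH2:1][CH3:3])=[O:8])cc1>>[CH2:3]=[CH2:1].CC(=O)c1ccc([Se:4][OH:8])cc1`. As drawn, from left to right, this step is a selenoxide syn elimination.

On the left stands a single molecule, and its Se4 is drawn as a stereocentre. An ethyl group is attached to Se4 through C1. The other carbon of that ethyl group, C3, is a methyl end, and H3 is one of its three hydrogens. O8 is joined to Se4 by a drawn double bond. The aryl group on selenium is a benzene ring with an acetyl group para to Se4.

On the right stand two molecules. One is ethene, built from C3 and C1 with their hydrogens. The other keeps the acetyl-bearing aryl group on Se4 and is an aryl selenenic acid, with a hydroxyl group made of O8 and the former H3 on selenium.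

H3-C3 breaks, and the new H3-O8 bond forms, carrying H3 from carbon to oxygen within the one starting molecule. C1-Se4 breaks, which takes the two-carbon unit off selenium. C3-C1 rises to a double bond. The link between selenium and oxygen is drawn double on the left and single on the right. Selenium has two bonds on the right and carries no stereocentre mark there. Every species is drawn uncharged.

Each reaction energy is the difference between the separate, relaxed molecules of the two sides: what the product side has, less what the reactant side has; in this class one molecule becomes two; everything here is at B3LYP-D3(BJ)/def2-SVP in the gas phase, the geometries and harmonic frequencies too. This step has an electronic reaction energy of 5.0 kcal/mol; with zero-point energy it stands at 2.5 kcal/mol: a correction of -2.5 kcal/mol. Every vibration keeps some energy even at absolute zero, its zero-point energy; one molecule ends as two, so some vibrations have turned into free motion, and the product side holds less zero-point energy. Class aside, over 8,144 computed steps in which one molecule becomes two, none larger than 24 non-hydrogen atoms, around a median of -3.8 kcal/mol, four in five of the corrections lie from -5.0 kcal/mol to -2.4 kcal/mol; for any such step of a class not counted here: take 3.8 kcal/mol off its electronic reaction energy; margin 1.4 kcal/mol. Set apart as this class, 106 counted steps show a median correction of -2.3 kcal/mol, with -2.7 kcal/mol to -1.9 kcal/mol for four in five; the step told here stands inside that range. Knowing the class sharpens the estimate: take 2.3 kcal/mol off the electronic reaction energy of a further step to reach the one with zero-point energy, margin 0.4 kcal/mol, that range's farthest reach from its median; both margins are on the correction between the two kinds of energy, neither on the level's own error. The coarser rule, worked on this step, gives 1.2 kcal/mol where the calculation has 2.5 kcal/mol: 1.3 kcal/mol apart, inside the coarser rule's margin of 1.4 kcal/mol. The class's rule, worked likewise: 5.0 kcal/mol less 2.3 kcal/mol gives 2.7 kcal/mol, 0.2 kcal/mol from the computed 2.5 kcal/mol, inside the class's margin of 0.4 kcal/mol; on this step the class's rule is the closer of the two.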